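Let us put the reaction on the board: `[Cl:5][CH2:9]C(=O)N1C(=O)N(CC1)C(=O)/C=C/c1ccc(F)cc1.C(C(OC)=O)[S-:6]>>N1(CCN(C(=O)[CH2:9][S:6]CC(=O)OC)C1=O)C(=O)/C=C/c1ccc(cc1)F.[Cl-:5]`. We read the left side atom by atom. C9 is a methylene carbon that carries Cl5, and its other neighbour is a carbonyl carbon. That carbonyl carbon is bonded to a nitrogen of a five-membered ring, and the ring holds a second carbonyl carbon between its two nitrogens. The other ring nitrogen bears a further acyl group, with an alkene running out to a fluorophenyl ring. On the other partner, S6 bears the negative charge, and its carbon neighbour is a methylene attached to a methyl ester.

The drawing shows a displacement of chloride from a chloroacetamide by a thiolate.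

Two bonds change: C9-S6 forms and C9-Cl5 breaks. The ring, the alkene and the ester keep all their bonds as drawn. So what do we want to know? How long are the two bonds at the saddle point, how far has each one changed there, which way does charge go between the partners, and what is the barrier?

We begin with lengths from the two sides of the arrow. The computation finds C9-Cl5 measuring 1.80 Å at the reactant end of the path and C9-S6 at 1.81 Å at the end of the path. These are the values we hold beside the saddle point.

How do S6, C9 and Cl5 line up at the transition state, and how long are the two bonds? The optimised structure has S6-C9-Cl5 at 174° at the saddle point, with C9-S6 at 2.39 Å and C9-Cl5 at 2.27 Å in the transition structure.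

Next, how far has each bond changed? A word on the numbers: the charges and the Wiberg bond orders come from GFN2-xTB. We find a bond order of 0.42 for C9-S6 at the saddle and a bond order of 0.42 for C9-Cl5.

Which partner gives up charge? Between the two, the thioglycolate thiolate has given up charge at the saddle point, and the substrate has taken up charge at the transition state.

Now the height. For the energies, barriers count from the partners' complex, as gas-phase electronic energy, save where noted. The source of both geometries and energies is a neural network potential, OrbMol v2. The calculation gives a 13.4 kcal/mol barrier for this step. The path began from one initial conformer. The potential stands in for ωB97M-V in def2-TZVPD.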